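`C/[N:3]=[C:1](\O)[CH:9](C)[C:4](C)=O`

Two bonds carry this step. N3-C4 forms and C4-C9 breaks: the acetyl carbon C4 leaves the carbon C9 and ends on the nitrogen N3. The atom C1 lies between those two ends. In the reactant `C/[N:3]=[C:1](\O)[CH:9](C)[C:4](C)=O` it is drawn with a double bond to N3 and a single bond to C9. In the product `C[N:3]([C:4](C)=O)/[C:1](O)=[CH:9]\C` the drawing is turned round: N3-C1 drops to a single bond, and C1-C9 rises to a double bond. The hydroxyl group on C1 and the three methyl groups stay where they are.

What does the saddle point look like? The reacting atoms N3, C1, C9 and C4 form a ring of four atoms there, with C4 held between the atom it leaves and the atom it joins.

How high is the climb through such a ring, and on what footing is the height counted? A number means nothing until that is fixed. For everything below, the level is B3LYP-D3(BJ)/def2-SVP in the gas phase and the energies are given in electronic energy, unless something else is named; a barrier is counted from the minimum at the reactant end of the path. The saddle point and the minima on both sides were optimised at that level, and every other level named here is a single point on those same structures.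

What does the geometry's own level say of the two ends of the path? The calculation finds a reaction energy of -3.4 kcal/mol in electronic energy between the minima at the two ends of the path at B3LYP-D3(BJ)/def2-SVP in the gas phase.

How does the barrier read from one level to the next? Here on the geometries optimised at B3LYP-D3(BJ)/def2-SVP, the saddle point's and those of the minima on both sides, the barrier in electronic energy above the minimum at the reactant end of the path in the gas phase comes to 41.2 kcal/mol at B3LYP-D3(BJ)/def2-SVP, 41.6 kcal/mol at B3LYP/def2-SVP and 43.8 kcal/mol at ωB97M-V/def2-TZVP.

What belongs to the dispersion term alone? The answer has its own entry: at B3LYP-D3(BJ)/def2-SVP, in electronic energy, the D3(BJ) dispersion term moves the barrier, counted from the minimum at the reactant end of the path, by 0.4 kcal/mol, which counts as about the same. With that term left out, the two minima are separated by a reaction energy of -2.3 kcal/mol in electronic energy between the minima at the two ends of the path at B3LYP/def2-SVP//B3LYP-D3(BJ)/def2-SVP in the gas phase.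

Then comes the third level, which differs from the geometry's own in basis set as well. What does it do to the height of the saddle point? In the comparison, set against B3LYP-D3(BJ)/def2-SVP, ωB97M-V/def2-TZVP//B3LYP-D3(BJ)/def2-SVP raises the barrier, counted from the minimum at the reactant end of the path, by 2.5 kcal/mol, both in electronic energy in the gas phase. And what remains between the two ends of the path there? The single points yield a reaction energy of -1.5 kcal/mol in electronic energy between the minima at the two ends of the path at ωB97M-V/def2-TZVP//B3LYP-D3(BJ)/def2-SVP in the gas phase.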